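The forecaster thought first of a saturated carbon shifting across a chain of three unsaturated carbons. The structures show as much. In `C[C:1](C)(O)[C:2](=O)/[CH:7]=[CH:6]/O` the carbon C1 bears two methyl groups and a hydroxyl group and is bonded to the carbonyl carbon C2. In `C[C:1](C)(O)[C@H:6](O)[CH:7]=[C:2]=O` the same carbon is bonded to C6, the carbon that carries the other hydroxyl group. C1-C6 forms and C1-C2 breaks. With C7 between C2 and C6, the reacting atoms form a ring of four atoms at the transition state.

What would such a shift cost? The forecaster reasoned that a shift of this kind is disfavoured electronically and should be expensive. It reasoned that an ordinary sigma bond between two carbons has to be given up while the new one should be only partly made at the saddle point. The forecaster thought that the hydroxyl and methyl groups on C1 would steady partial positive or radical character there, and that this should take something off the cost. The hydroxyl group on C6 was expected to help that end of the chain to accept the incoming carbon.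

Where would the saddle point lie? The forecaster judged the conjugated reactant to be the more stable of the two ends, so it expected a transition state past the midpoint of the path. The migrating carbon was pictured as bridging both ends of the chain, and both partial bonds were expected to be stretched, with the one to C6 expected to be the shorter.

Now the geometry of the optimised structures. At the start the molecule has a C1-C2 distance of 1.55 Å at the reactant end of the path. The saddle point shows a C1-C2 distance of 2.28 Å at the transition state. For this breaking bond, the forecast of 2.24 Å for C1-C2 came out 0.04 Å too short, which counts as a hit.

The other bond ends as a C1-C6 distance of 1.55 Å at the product end of the path. On the way there the computed structure has a C1-C6 distance of 2.50 Å at the transition state. The forecast of 2.16 Å for C1-C6 came out 0.34 Å too short. The guess that the bond to C6 would be the shorter of the two partial bonds did not hold.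

How far have the two bonds come at that point? A word on the measure: the bond orders are of Wiberg's kind, in the IAO basis and the charges are IAO charges, at B3LYP-D3(BJ)/def2-SVP. By it, C1-C2 stands at 63% of its change in bond order at the transition state, and C1-C6 stands at 26% of its change in bond order. The calculation adds that on average the two forming and breaking bonds stand at 45% of their change in bond order. On the place of the saddle point along the path, the blind forecast that the transition state would be late does not hold: the saddle point is central.

What remains is the height. For the energies, the level is ωB97M-V/def2-TZVP//B3LYP-D3(BJ)/def2-SVP in the gas phase and the energies are given in electronic energy, unless something else is named; a barrier is counted from the minimum at the reactant end of the path. The climb from `CC(C)(O)C(=O)/C=C/O` comes out as a barrier of 79.7 kcal/mol in electronic energy above the minimum at the reactant end of the path at ωB97M-V/def2-TZVP//B3LYP-D3(BJ)/def2-SVP in the gas phase. Against this number, the blind forecast of 46.0 kcal/mol for the barrier in electronic energy above the minimum at the reactant end of the path at ωB97M-V/def2-TZVP//B3LYP-D3(BJ)/def2-SVP in the gas phase came out 33.7 kcal/mol too low.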